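`CC(C)(C)O[C:8]1=[CH:7][CH2:2][C:6]1=O`

A: One bond has to break, C6-C2, and the atoms of the other changing bonds stay bonded to each other: `CC(C)(C)O[C:8]1=[CH:7][CH2:2][C:6]1=O>>CC(C)(C)O[C:8]([CH:7]=[CH2:2])=[C:6]=O`.

B: What does the left side hold?

A: The reactant `CC(C)(C)OC1=CCC1=O` is a four-membered ring that carries a ketone and a tert-butoxy group.

B: Which labels go where?

A: C6 is the carbonyl carbon. C8 bears the oxygen of the tert-butoxy group and is bonded to C6 and, by the ring double bond, to C7. C2 is the methylene carbon, bonded to C7 and to C6.

B: And the right side?

A: The product `[CH2:2]=[CH:7][C:8](=[C:6]=O)OC(C)(C)C` is an open chain. C6-C2 is lost, C6-C8 rises to a double bond, C7-C2 rises to a double bond, and C8-C7 drops to a single bond.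

B: Does the tert-butoxy group take part?

A: Its bonds are drawn alike on both sides, and C6 keeps its oxygen.

A: The step drawn here, read from left to right, is an electrocyclic ring opening of a cyclobutenone to a vinylketene.

B: Which conventions do we read along the path, then?

A: For the energies, unless the sentence names something else, read every energy as electronic energy at B3LYP-D3(BJ)/def2-SVP in the gas phase and every barrier as measured from the minimum at the reactant end of the path. For the bonds, the bond orders are of Wiberg's kind, in the IAO basis. The path runs in one stage.

B: What do C6 and C2 show partway up the climb?

A: At 23% of the stretch of the path in which the bonds change, the electronic energy at B3LYP-D3(BJ)/def2-SVP in the gas phase is 16.8 kcal/mol above the minimum at the reactant end of the path, with C6-C2 at 1.85 Å (bond order 0.77).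

B: At what place in the stretch has C6-C2 gone through half of its change?

A: C6-C2 reaches half of its change at 52% of the stretch of the path in which the bonds change.

B: Where does the transition state lie?

A: The transition state is reached at 60% of that stretch.

B: How high does it stand?

A: The calculation gives a barrier of 30.5 kcal/mol in electronic energy above the minimum at the reactant end of the path at B3LYP-D3(BJ)/def2-SVP in the gas phase. Beside it stands a barrier of 33.6 kcal/mol in electronic energy above the minimum at the reactant end of the path at ωB97M-V/def2-TZVP//B3LYP-D3(BJ)/def2-SVP in the gas phase.

B: How far has C6-C2 come in bond order there?

A: At the transition state the breaking bond stands at 61% of its change in bond order; under 40% counts as early and over 60% as late, so it is late; the per cent of the stretch measures something else, the place on the way.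

B: What do C6 and C2 show past the top?

A: At 77% of the stretch of the path in which the bonds change, the electronic energy at B3LYP-D3(BJ)/def2-SVP in the gas phase is 27.6 kcal/mol above the minimum at the reactant end of the path, with C6-C2 at 2.35 Å (bond order 0.23). The point at 77% of that stretch is not the path's end: its energy stands 16.3 kcal/mol above the minimum at the product end of the path. The step carries an 11.3 kcal/mol reaction energy in electronic energy between the minima at the two ends of the path at B3LYP-D3(BJ)/def2-SVP in the gas phase.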